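We start with what sits on the reacting atoms in `CCOc1cccc([C:2]#[N+:6][S-:3])c1.Br[C:1]#[CH:5]>>CCOc1cccc(-[c:2]2[n:6][s:3][cH:5][c:1]2Br)c1`. C2 carries an aryl ring with an ethoxy group on it. C2 is joined to N6, and N6 is joined to S3, with a formal plus charge on N6 and a formal minus charge on S3. On the alkyne, C1 carries the bromine and C5 carries a hydrogen. Two bonds form, C2-C1 and S3-C5. The product is drawn with a five-membered ring, and in that ring the carbon with the bromine stands next to the carbon with the aryl ring.

The step drawn here, read from left to right, is a 1,3-dipolar cycloaddition of a nitrile sulfide to an alkyne.

We optimise the saddle point and the minima on both sides at B3LYP-D3(BJ)/def2-SVP, and every other level is a single point on those geometries. How high is this saddle point, and how far does the number differ from level to level? What does the reaction energy come to at each of them? For all that comes now, the level is B3LYP-D3(BJ)/def2-SVP in the gas phase and the energies are given in electronic energy, unless something else is named; a barrier is counted from the separated molecules.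

We begin with the shifts, and with the pair of levels that shares a functional and differs in basis set. For the first of the pair, in electronic energy in the gas phase, the change from B3LYP-D3(BJ)/def2-SVP to B3LYP/6-31G(d)//B3LYP-D3(BJ)/def2-SVP raises the barrier, counted from the separated molecules, by 10.0 kcal/mol (this shift includes the effect of dropping the dispersion correction). For the second, in electronic energy in the gas phase, the change from B3LYP-D3(BJ)/def2-SVP to B3LYP/def2-SVP//B3LYP-D3(BJ)/def2-SVP raises the barrier, counted from the separated molecules, by 9.9 kcal/mol. Next we turn to a different functional and a different basis set, and in electronic energy in the gas phase, the change from B3LYP-D3(BJ)/def2-SVP to PBE0-D3(BJ)/def2-TZVP//B3LYP-D3(BJ)/def2-SVP raises the barrier, counted from the separated molecules, by 2.0 kcal/mol. The last level on our board has another functional on that same basis set, and in electronic energy in the gas phase, the change from B3LYP-D3(BJ)/def2-SVP to ωB97X-D/def2-TZVP//B3LYP-D3(BJ)/def2-SVP raises the barrier, counted from the separated molecules, by 6.7 kcal/mol.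

What heights do we write on the board, then? Starting from the geometry's own level and keeping the order of the shifts, with the saddle point and the minima on both sides kept as optimised at B3LYP-D3(BJ)/def2-SVP, the barrier in electronic energy above the separated molecules in the gas phase comes to 7.6 kcal/mol at B3LYP-D3(BJ)/def2-SVP, 17.6 kcal/mol at B3LYP/6-31G(d), 17.5 kcal/mol at B3LYP/def2-SVP, 9.6 kcal/mol at PBE0-D3(BJ)/def2-TZVP and 14.3 kcal/mol at ωB97X-D/def2-TZVP.

Now we turn to the two ends of the step. The step has a reaction energy of -82.8 kcal/mol in electronic energy between the separate, relaxed molecules of the two sides at B3LYP-D3(BJ)/def2-SVP in the gas phase. For the first of the pair we write down a reaction energy of -76.0 kcal/mol in electronic energy between the separate, relaxed molecules of the two sides at B3LYP/6-31G(d)//B3LYP-D3(BJ)/def2-SVP in the gas phase. The second of the pair carries a reaction energy of -74.2 kcal/mol in electronic energy between the separate, relaxed molecules of the two sides at B3LYP/def2-SVP//B3LYP-D3(BJ)/def2-SVP in the gas phase. Then comes a reaction energy of -92.6 kcal/mol in electronic energy between the separate, relaxed molecules of the two sides at PBE0-D3(BJ)/def2-TZVP//B3LYP-D3(BJ)/def2-SVP in the gas phase. The last entry on the board is a reaction energy of -86.9 kcal/mol in electronic energy between the separate, relaxed molecules of the two sides at ωB97X-D/def2-TZVP//B3LYP-D3(BJ)/def2-SVP in the gas phase.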